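Start with what is drawn. Both starting materials, `C[C@H]1C(=O)OCC=C1F` and `C[C@@H]1C(=O)OCC=C1c1ccccc1`, are six-membered cyclic esters with one carbon-carbon double bond in the ring. The only difference is one group on that double bond: fluoro in one member, phenyl in the other.

With its atoms labelled, the fluoro member's reaction is `C[C@H:2]1[C:8](=O)[O:1][CH2:6][CH:5]=[C:7]1F>>C/[CH:2]=[C:7](\F)[CH:5]=[CH2:6].O=[C:8]=[O:1]`. The phenyl member has the same atom labels. C2 carries the methyl group, C8 is the carbonyl carbon, O1 is the ring oxygen, C6 is the methylene end, C5 carries one hydrogen, and C7 carries the group that varies.

C2-C8 and C6-O1 break, and C8 and O1 leave as carbon dioxide. C7-C5 drops to a single bond, and C2-C7 and C5-C6 each rise to a double bond, which gives a diene, while C8-O1 rises to a double bond in the carbon dioxide. The varied group therefore stands on an atom that forms and breaks no bond, directly next to C2 and C5.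

The forecaster reasoned that C7 would carry little of any radical or ionic character, which should gather at C2 and C6. It expected the group to act mainly through the conjugation of the diene being born. A phenyl group should stay conjugated with that diene and should stabilize the transition state. The forecaster thought fluorine would do little for the transition state. It expected the two barriers to lie close, with the phenyl member having the lower one.

What follows is electronic energy at ωB97M-V/def2-TZVP on geometries from B3LYP-D3(BJ)/def2-SVP in the gas phase wherever nothing else is named, with each barrier counted from the reactant at its lowest located minimum.

The blind forecast that the phenyl member would have the lower barrier does not hold: the barrier in electronic energy above the reactant at its lowest located minimum at ωB97M-V/def2-TZVP//B3LYP-D3(BJ)/def2-SVP in the gas phase for the fluoro member, 40.8 kcal/mol, is lower than that for the phenyl member, 43.0 kcal/mol.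

On the size of the gap, the blind forecast of 1.5 kcal/mol for the gap by which the phenyl member would lie below the other, both barriers taken in electronic energy above the reactant at its lowest located minimum at ωB97M-V/def2-TZVP//B3LYP-D3(BJ)/def2-SVP in the gas phase, came out 3.7 kcal/mol too large.

Across the pair, the barrier in electronic energy above the reactant at its lowest located minimum at ωB97M-V/def2-TZVP//B3LYP-D3(BJ)/def2-SVP in the gas phase of the phenyl member lies 2.2 kcal/mol above that of the fluoro member.

Now to the transition states themselves, where the charges are IAO charges and the bond orders are of Wiberg's kind, in the IAO basis, at B3LYP-D3(BJ)/def2-SVP.

The varied group stands next to C2. The bond to look at next is C2-C8.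

In the optimised structures, C2-C8 at the transition state of the fluoro member, 1.80 Å, is longer than that bond at the transition state of the phenyl member, 1.76 Å.

Then comes C6-O1: C6-O1 at the transition state of the fluoro member, 2.14 Å, is shorter than that bond at the transition state of the phenyl member, 2.19 Å.

Within each member, the two bonds compare like this: at the transition state of the fluoro member, C6-O1 is further along than C2-C8, and at the transition state of the phenyl member, C6-O1 is further along than C2-C8.

As for the position along the path, the transition state is central in both members.

On C2 itself, the charge on C2 at the transition state of the phenyl member, -0.16 e, is more positive than that at the transition state of the fluoro member, -0.20 e.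

For the other ends of the two bonds, the two members are about the same in the charge on C6, the charge on O1 and the charge on C8, all at the transition state.

The step ends in the diene and carbon dioxide, and the calculation has the reaction energy in electronic energy between the separate, relaxed molecules of the two sides at ωB97M-V/def2-TZVP//B3LYP-D3(BJ)/def2-SVP in the gas phase for the fluoro member, -1.4 kcal/mol, is lower than that for the phenyl member, 1.0 kcal/mol.

One more look at the barriers, now on the geometry's own footing: the barrier in electronic energy above the reactant at its lowest located minimum at B3LYP-D3(BJ)/def2-SVP in the gas phase for the fluoro member, 35.6 kcal/mol, is lower than that for the phenyl member, 37.6 kcal/mol.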